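Two new bonds have to be made in `Fc1ccc([N:1]=[N+:5]=[N-:2])cc1.FC(F)(F)OC[C:4]#[CH:3]>>Fc1ccc(-[n:1]2[n:5][n:2][cH:3][c:4]2COC(F)(F)F)cc1`: N1-C4 and N2-C3. I see nothing in the drawing that has to be broken outright. I read the labels. In `Fc1ccc([N:1]=[N+:5]=[N-:2])cc1`, N1 carries the fluorophenyl ring, N5 is the central nitrogen and N2 is the terminal one. In `FC(F)(F)OC[C:4]#[CH:3]`, C4 carries the methylene with the trifluoromethoxy group and C3 carries only a hydrogen. C4-C3 is a triple bond there and a ring bond in `Fc1ccc(-[n:1]2[n:5][n:2][cH:3][c:4]2COC(F)(F)F)cc1`. This path joins the substituted carbon to the substituted nitrogen.

The same two molecules can also meet the other way round. In `Fc1ccc([N:1]=[N+:5]=[N-:2])cc1.FC(F)(F)OC[C:4]#[CH:3]>>Fc1ccc(-[n:1]2[n:5][n:2][c:4](COC(F)(F)F)[cH:3]2)cc1` the new bonds are N1-C3 and N2-C4. Now the substituted carbon goes to the terminal nitrogen. Each product holds a five-membered ring of three nitrogens and two carbons. The fluorophenyl ring stays on N1 in both. In one product the side chain stands on the ring carbon bonded to N1. In the other it stands on the ring carbon bonded to N2.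

That is the fork. I write down what is open. How far has each new bond come at its transition state? How high is each barrier? Does one of the two paths stand apart in energy? And what sets the two transition states apart?

I begin with bond progress. The bond orders are of Wiberg's kind, in the IAO basis, at B3LYP-D3(BJ)/def2-SVP. I take the substituted carbon at substituted nitrogen path now. N1-C4 has covered 20% of the way to its product bond order at the transition state of the substituted carbon at substituted nitrogen path. N2-C3 has covered 25% of the way to its product bond order. Then I cross to the substituted carbon at terminal nitrogen path. N1-C3 has covered 22% of the way to its product bond order at the transition state of the substituted carbon at terminal nitrogen path. N2-C4 has covered 21% of the way to its product bond order.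

Now the heights of these two saddle points. Unless something else is named, barriers are counted from the separated molecules and given in electronic energy, in the gas phase, at ωB97M-V/def2-TZVP//B3LYP-D3(BJ)/def2-SVP. With that settled, I set the two paths next to each other. The barrier in electronic energy above the separated molecules at ωB97M-V/def2-TZVP//B3LYP-D3(BJ)/def2-SVP in the gas phase on the substituted carbon at substituted nitrogen path, 17.9 kcal/mol, and that on the substituted carbon at terminal nitrogen path, 17.7 kcal/mol, are about the same. I write the gap down as well: the barrier in electronic energy above the separated molecules at ωB97M-V/def2-TZVP//B3LYP-D3(BJ)/def2-SVP in the gas phase of the substituted carbon at terminal nitrogen path and that of the substituted carbon at substituted nitrogen path lie 0.2 kcal/mol apart, which counts as about the same. Is there a winner to name? The substituted carbon at terminal nitrogen path and the substituted carbon at substituted nitrogen path lie too close to name a winner.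

I move on to the transition states themselves, one question at a time. Where on the way from the molecules to the ring do they stand? The transition state is early in both paths. How much of the bond change has happened at each? The mean share of their change in bond order that the two forming bonds have made at the transition state of the substituted carbon at substituted nitrogen path, 23%, and that at the transition state of the substituted carbon at terminal nitrogen path, 22%, are about the same. How evenly do the two new bonds share the work? The synchronicity at the transition state of the substituted carbon at terminal nitrogen path, 0.98, is larger than that at the transition state of the substituted carbon at substituted nitrogen path, 0.89. I look once again at the pair N1-C3 and N2-C4. At the transition state of the substituted carbon at terminal nitrogen path, N1-C3 and N2-C4 are about equally far along.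

Next I turn to the two ring products. The reaction energy in electronic energy between the separate, relaxed molecules of the two sides at ωB97M-V/def2-TZVP//B3LYP-D3(BJ)/def2-SVP in the gas phase on the substituted carbon at substituted nitrogen path, -74.3 kcal/mol, and that on the substituted carbon at terminal nitrogen path, -74.4 kcal/mol, are about the same. One question remains: how do the two barriers look with the energies of the method that gave the geometries? The barrier in electronic energy above the separated molecules at B3LYP-D3(BJ)/def2-SVP in the gas phase on the substituted carbon at substituted nitrogen path, 11.4 kcal/mol, and that on the substituted carbon at terminal nitrogen path, 12.1 kcal/mol, are about the same.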